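`[CH2:8]=[N+:1]=[N-:3].O=[N+]([O-])/[CH:5]=[CH:4]/C1CC1>>O=[N+]([O-])[C@@H:5]1[N:3]=[N:1][CH2:8][C@H:4]1C1CC1`

`[CH2:8]=[N+:1]=[N-:3].CC/[CH:4]=[CH:5]/[N+](=O)[O-]>>CC[C@H:4]1[CH2:8][N:1]=[N:3][C@@H:5]1[N+](=O)[O-]`

The two reactions shown share their class: either one, taken from left to right as drawn, is a 1,3-dipolar cycloaddition of a diazo compound to an alkene.

The single change between the two structures is the group on C4: a cyclopropyl group in the cyclopropyl member, an ethyl group in the ethyl member. On the left-hand side of each reaction stand two separate molecules. One is the diazo compound, a chain of C8, N1 and N3 with a methylene end at C8, a formal positive charge on N1 and a formal negative charge on N3. The other is an alkene whose carbon atoms C4 and C5 are joined by a double bond, with a nitro group on C5. On the right-hand side stands one molecule, with a five-membered ring of C4, C8, N1, N3 and C5. The right-hand side has two bonds that the left-hand side lacks: C8-C4 forms and N3-C5 forms. C8-N1 drops to a single bond, C4-C5 drops to a single bond, and the formal charges on N1 and N3 are gone. The varied group sits on C4 on both sides, directly on an atom whose bonds change; on the right-hand side that atom is a ring member joined to C8 and C5.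

The reaction energies compared are electronic ones, from the single level B3LYP-D3(BJ)/def2-SVP; for both members the reaction energy is taken between the separate, relaxed molecules of the two sides, right-hand side less left-hand side; which member has the lower, that is the more negative, reaction energy is said only for differences above 1.0 kcal/mol; the four numbers rest on the structures optimised in the gas phase. The cyclopropyl member's reaction energy in the gas phase amounts to -28.2 kcal/mol, the ethyl member's to -29.9 kcal/mol, so that the ethyl member lies 1.7 kcal/mol lower. In a conductor-like polarizable continuum model of acetonitrile the reaction energy of the cyclopropyl member is -27.5 kcal/mol and that of the ethyl member -30.0 kcal/mol; the ethyl member's reaction energy is the lower of the two, by 2.5 kcal/mol. The ethyl member's reaction energy less the cyclopropyl member's equals the energy of an exchange on paper, in which the ethyl member's reaction runs forwards and the cyclopropyl member's backwards. The cyclopropyl member's reaction energy shifts by +0.7 kcal/mol between the gas phase and the conductor-like model of acetonitrile; the ethyl member's shifts by -0.1 kcal/mol; that takes the difference from -1.7 kcal/mol to -2.5 kcal/mol: a change of 0.8 kcal/mol. For 132 pairs from 150 reactions of the class, the median shift of a reaction energy is 1.6 kcal/mol in size, the median change of a difference 0.6 kcal/mol; eight in ten differences change by 1.3 kcal/mol or less; ranking is possible in the gas phase for 92 pairs: in the conductor-like model of acetonitrile the ranking comes out the same in 84, opposite in none, too close to call in 8; this pair was itself counted. If the pair is a new one of this class, the difference in the gas phase is kept as the estimate in the conductor-like model of acetonitrile, with 1.3 kcal/mol either way covering eight cases out of ten; of the 92 ranked pairs the ranking survives in 84; one reaction energy alone shifts by 1.6 kcal/mol in the median, at least double the 0.6 kcal/mol of a difference; what is measured is the change of medium, not the error of the continuum model. For this pair the rule is off by 0.8 kcal/mol, a miss within the 1.3 kcal/mol that covers eight pairs in ten; in the gas phase as in the conductor-like model of acetonitrile, the lower reaction energy belongs to the ethyl member.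

How often such an estimate holds was counted on some computed cases of the class; for further cases it may hold less often.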